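`[Pd+:5]<-1<-2(<-[CH:3](C(OC)=O)=[CH2:6]2)([c:4]2cc(S(=O)(N3CCCCC(=N3)c3ccc(cc3)Cl)=O)ccc2)<-[P:1](CC[P:2]1(C(C)C)C(C)C)(C(C)C)C(C)C>>[Pd+:5]<-1<-23(<-[cH]4ccc(S(N5CCCCC(=N5)c5ccc(Cl)cc5)(=O)=O)c[c:4]24[CH2:6][C@@H:3]3C(OC)=O)<-[P:1](C(C)C)(CC[P:2]1(C(C)C)C(C)C)C(C)C`

Start at the far end of the drawing, at the chlorophenyl ring. It is attached to the imine carbon of a seven-membered ring containing adjacent nitrogens, and the other ring nitrogen carries a sulfonyl group. That sulfonyl group sits on a benzene ring, meta to C4, and C4 is attached to Pd5. In kind, the step is an insertion of an alkene into a bond between cationic palladium and an aryl carbon. The alkene partner on Pd5 is C3 and C6, with a methyl ester on C3 and C6 as the terminal methylene. Geometries and energies were produced by a neural network potential, OrbMol v2. The ligands of Pd5 at the start include bis(diisopropylphosphino)ethane. P1 and P2 complete a five-membered ring with Pd5 through their ethane bridge. What charge does the whole complex carry? The complex holds a single positive charge in all, and the counterion was left out.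

Reading the two ends of the step against each other gives the atoms in play. As drawn, C4-C6 forms, Pd5-C6 breaks, Pd5-C4 loosens, C3-C6 drops from a double to a single bond and Pd5-C3 goes from a dative to a single bond. In the final form, C6 is a methylene group joining C3 to the aryl ring, and C3 keeps its ester.

The drawing leaves several matters open. Does the alkene have to turn before it can react? The alkene starts near the plane of the other ligands, so no turn from an upright form is in the barrier. Which ligand sits across from which carbon on Pd5? On Pd5, C4 lies opposite P1 at the start and C3 opposite P2 at the end, and no rearranged form was examined. What holds the aryl ring on the metal after it has moved? At the end the ring that moved is held side-on by Pd5, through C4 and a neighbouring carbon, drawn as two arrows.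

How far along is the new bond at the transition state? C4-C6 moves from 2.72 Å in the first minimum to 2.03 Å at the saddle point and to 1.52 Å in the second minimum. Does the old bond to the aryl carbon give way early? In the first minimum Pd5-C4 is 2.06 Å, at the saddle point 2.15 Å. What happens to the contact with the terminal carbon? In the first minimum Pd5-C6 is 2.36 Å, at the transition state 2.32 Å, in the second minimum 2.76 Å. C3-C6 moves from 1.35 Å through 1.42 Å at the transition state to 1.52 Å, and at the transition state Pd5-C3 is 2.15 Å, in the second minimum 2.10 Å. What do the phosphorus atoms do along the way? Pd5-P1 is 2.39 Å in the first minimum, 2.31 Å at the saddle point and 2.26 Å in the second minimum, and Pd5-P2 moves from 2.29 Å in the first minimum to 2.32 Å at the transition state and to 2.37 Å in the second minimum.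

OrbMol v2 aims to copy ωB97M-V/def2-TZVPD; a small network trained at that level on like steps corrected its electronic energies. The energies complete the walk. Counting starts at the starting form, in gas-phase electronic energy, unless noted. The step requires a climb of 9.0 kcal/mol in electronic energy to the saddle point, and it carries a free energy barrier of 10.2 kcal/mol at 298 K and one atmosphere (low modes after Grimme). The barrier comes from a single starting conformer. Counted from the start, the final form is 15.6 kcal/mol lower in electronic energy. The thermal terms come from the uncorrected potential. The free energy of the step at 298 K comes to -13.4 kcal/mol. Only this step of the cycle was computed.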